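Here is the reaction as drawn: `CS(=O)(=O)/[CH:4]=[CH:9]/[CH:2]=[CH2:6].O=C1NC(=O)[CH:3]=[CH:8]1>>CS(=O)(=O)[C@H:4]1[CH:9]=[CH:2][CH2:6][C@H:8]2C(=O)NC(=O)[C@@H:3]12`. On the left partner a methylsulfonyl group sits directly on C4, one end of a four-carbon chain, while C6 at the other end is a bare methylene. C9 and C2 lie between them, and the double bonds are drawn at C4-C9 and C2-C6. On the right partner, C3 and C8 are joined by a double bond, and each is bonded to a carbonyl carbon of a five-membered imide ring.

The step drawn here, read from left to right, is a Diels-Alder reaction.

C6-C8 forms, C4-C3 forms, and a new six-membered ring closes. C2-C9 rises to a double bond, while C9-C4, C6-C2 and C8-C3 each drop to a single bond.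

The forecaster reasoned that the sulfonyl group would pull electron density out of the diene. It thought that the imide partner should be short of electrons as well. The forecaster argued that the frontier orbital gap should therefore be large, with little push-pull help. It expected the sulfonyl group to slow bond formation at C4-C3 by drawing pi density away from that end. The forecaster concluded that the climb should be noticeably harder than for a well-matched pair. The forecaster reasoned that turning two pi bonds into two sigma bonds should be strongly exothermic. It expected part of that gain to be given back by the new fused ring framework and by the sulfonyl group on a saturated carbon.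

How high is the climb? Energies are given in electronic energy at ωB97M-V/def2-TZVP//B3LYP-D3(BJ)/def2-SVP in the gas phase and a barrier is counted from the separated molecules, unless something else is named. For this step the calculation finds a barrier of 14.1 kcal/mol in electronic energy above the separated molecules at ωB97M-V/def2-TZVP//B3LYP-D3(BJ)/def2-SVP in the gas phase. The blind forecast of 27.0 kcal/mol for the barrier in electronic energy above the separated molecules at ωB97M-V/def2-TZVP//B3LYP-D3(BJ)/def2-SVP in the gas phase proved 12.9 kcal/mol too high.

Now for the same structures under other methods: on the geometries optimised at B3LYP-D3(BJ)/def2-SVP, the saddle point's and those of the minima on both sides, the barrier in electronic energy above the separated molecules in the gas phase comes to 4.7 kcal/mol at B3LYP-D3(BJ)/def2-SVP, 5.8 kcal/mol at B3LYP-D3(BJ)/6-31G(d), 10.7 kcal/mol at B3LYP-D3(BJ)/def2-TZVP, 3.4 kcal/mol at PBE0-D3(BJ)/def2-SVP and 14.1 kcal/mol at ωB97M-V/def2-TZVP. Each of these can also be read as a move away from the level of the geometries. To begin with, going from B3LYP-D3(BJ)/def2-SVP to B3LYP-D3(BJ)/6-31G(d)//B3LYP-D3(BJ)/def2-SVP, in electronic energy in the gas phase, raises the barrier, counted from the separated molecules, by 1.1 kcal/mol. With the next change, going from B3LYP-D3(BJ)/def2-SVP to B3LYP-D3(BJ)/def2-TZVP//B3LYP-D3(BJ)/def2-SVP, in electronic energy in the gas phase, raises the barrier, counted from the separated molecules, by 6.0 kcal/mol. A change of functional gives the third case: going from B3LYP-D3(BJ)/def2-SVP to PBE0-D3(BJ)/def2-SVP//B3LYP-D3(BJ)/def2-SVP, in electronic energy in the gas phase, lowers the barrier, counted from the separated molecules, by 1.3 kcal/mol.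

The surrounding medium comes last. At B3LYP-D3(BJ)/def2-SVP, in electronic energy, a conductor-like polarizable continuum model of acetonitrile in place of the gas phase raises the barrier, counted from the separated molecules, by 1.3 kcal/mol. For a second solvent, at B3LYP-D3(BJ)/def2-SVP, in electronic energy, a conductor-like polarizable continuum model of toluene in place of the gas phase moves the barrier, counted from the separated molecules, by 0.7 kcal/mol: the two values count as about the same. One more case remains: at B3LYP-D3(BJ)/def2-SVP, in electronic energy, the SMD (solvation model based on density) continuum model of toluene in place of the gas phase raises the barrier, counted from the separated molecules, by 1.5 kcal/mol.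

That leaves the product. The step ends with a reaction energy of -41.5 kcal/mol in electronic energy between the minima at the two ends of the path at B3LYP-D3(BJ)/def2-SVP in the gas phase. The same two minima show a reaction energy of -43.4 kcal/mol in electronic energy between the minima at the two ends of the path at ωB97M-V/def2-TZVP//B3LYP-D3(BJ)/def2-SVP in the gas phase. The calculation adds a reaction energy of -49.2 kcal/mol in electronic energy between the separate, relaxed molecules of the two sides at ωB97M-V/def2-TZVP//B3LYP-D3(BJ)/def2-SVP in the gas phase. The blind forecast of -33.0 kcal/mol for the reaction energy in electronic energy between the separate, relaxed molecules of the two sides at ωB97M-V/def2-TZVP//B3LYP-D3(BJ)/def2-SVP in the gas phase proved 16.2 kcal/mol too high.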